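What happens to each bond, and at what energy cost, in the step `C[Se:6]c1c(F)c(F)c(F)c(F)c1F.C[C:2](=[O:7])[O:1][OH:3]>>C[Se@:6](c1c(F)c(F)c(F)c(F)c1F)=[O:3].C[C:2]([OH:7])=[O:1]`?

The answer opens with the frontier orbitals, where partner A is `C[Se:6]c1c(F)c(F)c(F)c(F)c1F`, which bears Se6, and partner B is `C[C:2](=[O:7])[O:1][OH:3]`, which bears O1, C2, O3, O7 and H3. The calculation places the HOMO of partner A at -6.3 eV at B3LYP-D3(BJ)/def2-SVP and the LUMO of partner A at -1.3 eV at B3LYP-D3(BJ)/def2-SVP. Partner B has the HOMO of partner B at -7.8 eV at B3LYP-D3(BJ)/def2-SVP and the LUMO of partner B at -0.4 eV at B3LYP-D3(BJ)/def2-SVP. Which partner gives electrons to the other? Across the two partners, the gap from the HOMO of partner A to the LUMO of partner B at B3LYP-D3(BJ)/def2-SVP, 5.9 eV, is smaller than the gap from the HOMO of partner B to the LUMO of partner A at B3LYP-D3(BJ)/def2-SVP, 6.5 eV.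

As drawn, from left to right, this step is an oxidation of a selenide to the selenoxide by a peracid.

Se6 carries a methyl group and a pentafluorophenyl ring. On the other side, C2 carries a methyl group, the carbonyl oxygen O7 and O1, and O1 is joined through the peroxide link to O3, which bears H3. Two bonds form, Se6-O3 and H3-O7, and two break, O3-H3 and O3-O1. So O3 passes to selenium, H3 passes to O7, O1-C2 rises to a double bond and C2-O7 drops to a single bond. Do these changes run in one stage or in several, and how far has each bond come at the saddle point?

The optimised saddle point shows lengths of 2.17 Å for Se6-O3 and 1.61 Å for H3-O7 and 1.01 Å for O3-H3 and 1.87 Å for O3-O1 at the transition state. Bond orders are Wiberg bond orders in the IAO basis and charges are IAO charges, at B3LYP-D3(BJ)/def2-SVP. For the bonds away from H3, Se6-O3 has made 42% of its change in bond order at the transition state, and O3-O1 has made 52% of its change in bond order. For the two bonds to H3, H3-O7 has made 13% of its change in bond order, and O3-H3 has made 12% of its change in bond order. What is the sequence along the path? Along the path O3-H3 lags behind O3-O1, and along the path H3-O7 lags behind Se6-O3. Along the path H3-O7 and O3-H3 change together, and along the path the bonds change in one stage.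

Where does the saddle point lie between the two ends? On average the four forming and breaking bonds stand at 30% of their change in bond order at the transition state, and the saddle point is early.

Which way has charge moved by then? The path carries Se6 with a charge of 0.22 e at the reactant end of the path to Se6 with a charge of 0.60 e at the transition state. Partner A has given up 0.48 e of charge at the transition state, and partner B has taken up 0.48 e of charge at the transition state.

How high is the climb, and where does the step end? The level is ωB97M-V/def2-TZVP//B3LYP-D3(BJ)/def2-SVP in the gas phase, the energies are given in enthalpy and a barrier is counted from the separated molecules, unless something else is named. The calculation finds an 18.1 kcal/mol barrier above the separated molecules, in enthalpy at ωB97M-V/def2-TZVP//B3LYP-D3(BJ)/def2-SVP in the gas phase. The step ends with a -25.0 kcal/mol reaction energy between the separate, relaxed molecules of the two sides, in enthalpy at ωB97M-V/def2-TZVP//B3LYP-D3(BJ)/def2-SVP in the gas phase.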